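`Fc1ccc([N:4]=[N+:6]=[N-:1])cc1.OC[C:5]#[CH:8]>>OC[c:5]1[n:1][n:6][n:4](-c2ccc(F)cc2)[cH:8]1`

`Fc1ccc([N:4]=[N+:6]=[N-:1])cc1.C[C:5]#[CH:8]>>C[c:5]1[n:1][n:6][n:4](-c2ccc(F)cc2)[cH:8]1`

Each of the two reactions drawn here, read from left to right, is a 1,3-dipolar cycloaddition of an azide to an alkyne.

The single change between the two structures lies on C5 of the alkyne: the hydroxymethyl member carries a hydroxymethyl group there, the methyl member a methyl group. The other partner is the same in both, para-fluorophenyl azide, with a chain of three nitrogen atoms: N4 bears the aryl ring, N6 in the middle carries the formal positive charge, and the terminal N1 carries the formal negative charge. The alkyne of the hydroxymethyl member is propargyl alcohol, that of the methyl member propyne; in each, C8 is the terminal carbon with its hydrogen and C5 the internal carbon of the triple bond. Two bonds form in each reaction, N4-C8 and N1-C5, and no bond breaks. The atoms C8 and C5 stay bonded, as do N4, N6 and N1 along their chain. The varied group sits directly on an atom that gains a bond: C5, the partner of N1. In the hydroxymethyl member the group's carbon is a methylene bearing the hydroxyl oxygen, which stands two bonds from C5. Each product is a triazole: a ring of five atoms, running C5, N1, N6, N4, C8, with the para-fluorophenyl ring on N4, a hydrogen on C8 and the varied group on C5.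

The numbers compared are electronic energies in the gas phase; a barrier means, for both members, the height above the separated molecules; the geometries come from B3LYP-D3(BJ)/def2-SVP for both levels; no lower barrier is named where the two lie within 1.0 kcal/mol. At B3LYP-D3(BJ)/def2-SVP one finds a barrier of 12.0 kcal/mol for the hydroxymethyl member and of 15.2 kcal/mol for the methyl member: the two lie 3.2 kcal/mol apart, and the hydroxymethyl member has the lower barrier. The barriers at ωB97M-V/def2-TZVP are 18.6 kcal/mol for the hydroxymethyl member and 20.9 kcal/mol for the methyl member; the hydroxymethyl member's is the lower by 2.3 kcal/mol. The barriers move by +6.6 kcal/mol for the hydroxymethyl member and by +5.7 kcal/mol for the methyl member between B3LYP-D3(BJ)/def2-SVP and ωB97M-V/def2-TZVP; the gap between the two, counted as the methyl member's barrier less the hydroxymethyl member's, changes from +3.2 kcal/mol to +2.3 kcal/mol, by 0.9 kcal/mol. Taking the counted pairs of the class together, 510 pairs of 385 reactions, the same change of level moves a barrier by 6.0 kcal/mol in the median and a pair's gap by 0.3 kcal/mol, sizes without sign; eight of ten gaps move by 0.7 kcal/mol or less; among the 267 pairs with a called gap at B3LYP-D3(BJ)/def2-SVP the order is the same at ωB97M-V/def2-TZVP for 231, the other way round for 1 and too close to call for 35; the count takes in this pair too. Where a further pair of the class comes in, what the gap is at B3LYP-D3(BJ)/def2-SVP serves as the estimate at ωB97M-V/def2-TZVP, and eight of ten stay within 0.7 kcal/mol of that; against a gap's 0.3 kcal/mol, a barrier's own median move is 6.0 kcal/mol: twice as much or more; these numbers leave aside how near either level comes to the truth. Here the gap moves by 0.9 kcal/mol, which is beyond the allowance of 0.7 kcal/mol; the pair's order holds: the hydroxymethyl member has the lower barrier at B3LYP-D3(BJ)/def2-SVP and at ωB97M-V/def2-TZVP.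

How often such an estimate holds was counted on some computed cases of the class; for further cases it may hold less often.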